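`C=C[C:1]#[N+:7][O-:6].COC[C:9]#[CH:2]>>C=C[c:1]1[n:7][o:6][c:9](COC)[cH:2]1`

`C=C[C:1]#[N+:7][O-:6].CO[C:9]#[CH:2]>>C=C[c:1]1[n:7][o:6][c:9](OC)[cH:2]1`

Read from left to right, both reactions drawn here are of one class: each is a 1,3-dipolar cycloaddition of a nitrile oxide to an alkyne.

Same in the methoxymethyl member and the methoxy member: the nitrile oxide partner, a chain of C1, N7 and O6 with a vinyl group on C1, a formal positive charge on N7 and a formal negative charge on O6. C1-N7 is drawn as a triple bond. The other partner in each member is a terminal alkyne: C2 carries the hydrogen, C9 carries the substituent, and C2-C9 is the triple bond.

The bond changes as drawn are also shared. C1-C2 forms and O6-C9 forms, and no bond is drawn as breaking. C1-N7 and C2-C9 are triple bonds in the reactants and ring bonds in the product.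

The one changed group sits on C9, an atom that takes part in a new bond. In the methoxymethyl member, it is a methoxymethyl group: a methylene carbon on C9, with the ether oxygen on that methylene and a methyl on the oxygen. In the methoxy member, it is a methoxy group: the ether oxygen stands directly on C9, with its methyl.

Each product is an isoxazole, a ring of five atoms running C1, N7, O6, C9, C2, with the vinyl group on C1, a hydrogen on C2 and the member's own group on C9.

Either member's barrier starts from the separated molecules; the barriers are told at B3LYP-D3(BJ)/def2-SVP, in the gas phase, all of them; no structure is optimised anew for the other kind of energy: geometries and harmonic frequencies are those of B3LYP-D3(BJ)/def2-SVP; gaps of 1.0 kcal/mol or less are left uncalled; 298.15 K and 1 atm, ideal gas, are the conditions of the free energies; the free energy, unlike the electronic energy, counts that two separate molecules give up free motion to reach one saddle point.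

The barriers in electronic energy are 9.4 kcal/mol for the methoxymethyl member and 8.6 kcal/mol for the methoxy member; at 0.8 kcal/mol apart the two are too close to call.

In free energy the barrier is 21.5 kcal/mol for the methoxymethyl member and 20.4 kcal/mol for the methoxy member, a gap of 1.1 kcal/mol with the methoxy member as the lower.

Between electronic energy and free energy the two barriers move by +12.1 kcal/mol (the methoxymethyl member) and +11.8 kcal/mol (the methoxy member); the methoxy member's barrier less the methoxymethyl member's makes a gap of -0.8 kcal/mol before the change and of -1.1 kcal/mol after, a move of 0.3 kcal/mol.

With 101 pairs of 82 reactions of this class counted, the median size of a barrier's move is 12.2 kcal/mol, that of a gap's move 0.7 kcal/mol; 1.2 kcal/mol or less holds for eight of ten gaps; among the 51 pairs with a called gap in electronic energy the order is the same in free energy for 39, the other way round for none and too close to call for 12; this pair is one of those counted.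

If a further pair of this class is in question, the estimate of the gap in free energy is the gap in electronic energy, to within 1.2 kcal/mol in eight cases of ten; a barrier by itself moves by 12.2 kcal/mol in the median, at least twice as far as a gap (0.7 kcal/mol); these numbers are on the change of the kind of energy alone, not on how true the harmonic treatment is.

This pair's gap moves by 0.3 kcal/mol, within the 1.2 kcal/mol that eight of ten keep; and an order that cannot be called in electronic energy is called in free energy: the lower barrier is the methoxy member's.

How often such an estimate holds was counted on some computed cases of the class; for further cases it may hold less often.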